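Take the structures first: `Br[C:2]([CH:5]=[CH2:9])=[CH2:4].CCC/[CH:8]=[N:7]/C>>CCC[C@@H:8]1[CH2:4][C:2](Br)=[CH:5][CH2:9][N:7]1C`. The diene carries a bromine on C2, the inner carbon bonded to the methylene end C4. C5, the other inner carbon, bears hydrogen, and C9 is the other methylene end. In the second molecule, C8 bears a propyl group and N7 bears a methyl group. Two bonds form, C4-C8 and C9-N7, and a six-membered ring closes. C8-N7 drops to a single bond, as do C4-C2 and C5-C9, and C2-C5 rises to a double bond. The step drawn here, read from left to right, is a hetero-Diels-Alder reaction of a diene with a heterodienophile.

What has to be known before one number can be called the barrier of this step? Which kind of energy is meant, counted from where, and at which level of theory? A convention comes first: unless the sentence names something else, read every energy as electronic energy at ωB97M-V/def2-TZVP on geometries from B3LYP-D3(BJ)/def2-SVP in the gas phase and every barrier as measured from the separated molecules. On that footing the calculation finds a 24.7 kcal/mol barrier above the separated molecules, in electronic energy at ωB97M-V/def2-TZVP//B3LYP-D3(BJ)/def2-SVP in the gas phase.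

Is that bare electronic number the whole answer? Zero-point energy enters next, and the step then has a 26.6 kcal/mol barrier above the separated molecules, in electronic energy with zero-point energy at ωB97M-V/def2-TZVP//B3LYP-D3(BJ)/def2-SVP in the gas phase. Enthalpy brings a 25.8 kcal/mol barrier above the separated molecules, in enthalpy at ωB97M-V/def2-TZVP//B3LYP-D3(BJ)/def2-SVP in the gas phase. The free energy of activation is the Gibbs energy of the transition state minus that of the separated molecules, at a chosen temperature and standard state. With every vibration treated harmonically, this step has a 40.1 kcal/mol barrier above the separated molecules, in free energy (harmonic, 1 atm) at ωB97M-V/def2-TZVP//B3LYP-D3(BJ)/def2-SVP in the gas phase. What does the handling of the low modes do to that? The treatment after Grimme gives a 40.7 kcal/mol barrier above the separated molecules, in free energy (low modes after Grimme, 1 atm) at ωB97M-V/def2-TZVP//B3LYP-D3(BJ)/def2-SVP in the gas phase. The standard state remains to be checked. The harmonic treatment then gives a 38.2 kcal/mol barrier above the separated molecules, in free energy (harmonic, 1 M) at ωB97M-V/def2-TZVP//B3LYP-D3(BJ)/def2-SVP in the gas phase, and the treatment after Grimme gives a 38.8 kcal/mol barrier above the separated molecules, in free energy (low modes after Grimme, 1 M) at ωB97M-V/def2-TZVP//B3LYP-D3(BJ)/def2-SVP in the gas phase.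

Do the same geometries give one barrier at every level? On the geometries optimised at B3LYP-D3(BJ)/def2-SVP, the saddle point's and those of the minima on both sides, the barrier in electronic energy above the separated molecules in the gas phase comes to 19.0 kcal/mol at B3LYP-D3(BJ)/def2-SVP, 28.8 kcal/mol at B3LYP/6-31G(d), 20.8 kcal/mol at M06-2X/6-31G(d), 24.0 kcal/mol at M06-2X/def2-TZVP and 24.7 kcal/mol at ωB97M-V/def2-TZVP. How far does each level stand from the one that produced the geometries? Take the comparisons one at a time: set against B3LYP-D3(BJ)/def2-SVP, B3LYP/6-31G(d)//B3LYP-D3(BJ)/def2-SVP raises the barrier, counted from the separated molecules, by 9.8 kcal/mol; both barriers are in electronic energy in the gas phase. Next, set against B3LYP-D3(BJ)/def2-SVP, M06-2X/6-31G(d)//B3LYP-D3(BJ)/def2-SVP raises the barrier, counted from the separated molecules, by 1.8 kcal/mol; both barriers are in electronic energy in the gas phase. Finally, set against B3LYP-D3(BJ)/def2-SVP, M06-2X/def2-TZVP//B3LYP-D3(BJ)/def2-SVP raises the barrier, counted from the separated molecules, by 5.0 kcal/mol; both barriers are in electronic energy in the gas phase.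

Where does the step lead once the ring has closed? The path has a reaction energy that comes to -30.4 kcal/mol between the minima at the two ends of the path, in electronic energy at B3LYP-D3(BJ)/def2-SVP in the gas phase. The step ends with a reaction energy that comes to -31.4 kcal/mol between the minima at the two ends of the path, in electronic energy at ωB97M-V/def2-TZVP//B3LYP-D3(BJ)/def2-SVP in the gas phase. This step's numbers are for its endo transition state, which lies above the exo one.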